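Bonds to make and break in `C[c:8]1nc[cH:1][n:3][n:4]1.COB(OC)[C:7]#[CH:2]>>COB(OC)[c:7]1[c:8](C)nc[cH:1][cH:2]1.[N:3]#[N:4]`: C8-C7 and C1-C2 form, C8-N4 and N3-C1 break.

The step drawn here, read from left to right, is a Diels-Alder reaction of a triazine or pyridazine with an alkyne in which dinitrogen leaves in the same kinetic step. From the saddle point the path followed at this level leads down to the aromatic ring and dinitrogen and passes the bicyclic adduct's geometry without stopping at a minimum.

Left side, the ring partner: a six-membered ring of three carbons and three nitrogens. Going round it: C8, an unlabelled nitrogen, an unlabelled ring CH, C1, N3, N4, then back to C8. C8 carries a methyl group and C1 carries a hydrogen. N3 and N4 are neighbours and carry no substituent. C8 and C1 stand opposite each other in the ring.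

Left side, the other partner: an alkyne, with C7 and C2 joined by a triple bond. C7 carries a boron atom bearing two methoxy groups, and C2 carries a hydrogen.

Right side, the main product: a pyridine ring. Four of its atoms come from the old ring, namely C8, the unlabelled nitrogen, the unlabelled CH and C1. The other two, C7 and C2, come from the alkyne, and C7-C2 is now a ring bond. The boron group on C7 and the methyl group on C8 are on adjacent ring atoms, and the ring nitrogen is bonded to C8.

Right side, the second product: dinitrogen, a separate molecule with N3 and N4 joined by a triple bond.

All energies are electronic energies in the gas phase; each reaction energy is taken between the separate, relaxed molecules of the two sides; both levels are run on one set of geometries, from B3LYP-D3(BJ)/def2-SVP. The reaction energy of this step is -85.7 kcal/mol at B3LYP/def2-SVP, -90.4 kcal/mol at B3LYP-D3(BJ)/def2-SVP: a shift of -4.7 kcal/mol. For this class (156 counted steps), the shift has a median of -3.9 kcal/mol, eight of ten from -5.6 kcal/mol to -2.8 kcal/mol; this step is among those counted and lies inside that span. On a further step of the class, take 3.9 kcal/mol off the value at B3LYP/def2-SVP, and the result estimates that step's reaction energy at B3LYP-D3(BJ)/def2-SVP, with a margin of 1.7 kcal/mol, that span's farthest reach from its median; what the margin covers is the shift's spread among the counted steps, not the error of either level. Worked on this step, -85.7 kcal/mol less 3.9 kcal/mol makes -89.6 kcal/mol, where B3LYP-D3(BJ)/def2-SVP gives -90.4 kcal/mol; the two values lie 0.8 kcal/mol apart, inside the margin.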